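I start with what is drawn: `[CH:9]#[N+:6][CH2-:8].COC(OC)[C:1]#[C:4]C>>COC(OC)[C:1]1=[C:4](C)[CH2:8][N:6]=[CH:9]1`. C1 carries the acetal carbon with its two methoxy groups. C4 carries a methyl group. On the other partner, C8 is a methylene end, C9 bears one hydrogen, and N6 stands between them. I pair the ends as the labels demand. C9-C1 forms. C8-C4 forms. The product as drawn has a five-membered ring. That settles the connectivity.

The step drawn here, read from left to right, is a 1,3-dipolar cycloaddition of a nitrile ylide to an alkyne.

Before any numbers, I retell the blind forecast. The forecaster reasoned that the ylide was a very reactive dipole with a small frontier gap to the alkyne. It expected a low intrinsic barrier. The alkyne was thought to be only modestly activated. The methyl group on C4 should raise the barrier slightly. Pi bonds of a high-energy dipole would be traded for new sigma bonds. The forecaster expected a strongly negative reaction energy.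

Now I fix the terms. Barriers are counted from the separated molecules; unless something else is named they are given in electronic energy, in the gas phase, at ωB97M-V/def2-TZVP//B3LYP-D3(BJ)/def2-SVP. The calculation gives a barrier in electronic energy above the separated molecules at ωB97M-V/def2-TZVP//B3LYP-D3(BJ)/def2-SVP in the gas phase that comes to 9.1 kcal/mol. The blind forecast of 9.0 kcal/mol for the barrier in electronic energy above the separated molecules at ωB97M-V/def2-TZVP//B3LYP-D3(BJ)/def2-SVP in the gas phase came out 0.1 kcal/mol too low, which counts as a hit.

I move through the kinds of energy, one at a time. Zero-point energy is the vibrational energy that a molecule keeps even at absolute zero. Adding it, I get a barrier in electronic energy with zero-point energy above the separated molecules at ωB97M-V/def2-TZVP//B3LYP-D3(BJ)/def2-SVP in the gas phase that comes to 10.2 kcal/mol. Enthalpy comes next, with a barrier in enthalpy above the separated molecules at ωB97M-V/def2-TZVP//B3LYP-D3(BJ)/def2-SVP in the gas phase that comes to 9.6 kcal/mol. Free energy then brings a barrier in free energy (harmonic, 1 atm) above the separated molecules at ωB97M-V/def2-TZVP//B3LYP-D3(BJ)/def2-SVP in the gas phase that comes to 22.7 kcal/mol. The treatment of low modes enters with a barrier in free energy (low modes after Grimme, 1 atm) above the separated molecules at ωB97M-V/def2-TZVP//B3LYP-D3(BJ)/def2-SVP in the gas phase that comes to 22.6 kcal/mol. The standard state is next, and I note a barrier in free energy (harmonic, 1 M) above the separated molecules at ωB97M-V/def2-TZVP//B3LYP-D3(BJ)/def2-SVP in the gas phase that comes to 20.8 kcal/mol. With both choices made, I arrive at a barrier in free energy (low modes after Grimme, 1 M) above the separated molecules at ωB97M-V/def2-TZVP//B3LYP-D3(BJ)/def2-SVP in the gas phase that comes to 20.7 kcal/mol.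

Now I keep the geometries and swap the method. The barrier in electronic energy above the separated molecules in the gas phase, always with the saddle point and the minima on both sides as optimised at B3LYP-D3(BJ)/def2-SVP, comes to 6.7 kcal/mol at B3LYP-D3(BJ)/def2-SVP, 8.7 kcal/mol at B3LYP-D3(BJ)/def2-TZVP, 9.6 kcal/mol at M06-2X/def2-TZVP, 9.0 kcal/mol at ωB97X-D/def2-SVP and 9.1 kcal/mol at ωB97M-V/def2-TZVP. I read the shifts one at a time. With the functional kept, set against B3LYP-D3(BJ)/def2-SVP, B3LYP-D3(BJ)/def2-TZVP//B3LYP-D3(BJ)/def2-SVP raises the barrier, counted from the separated molecules, by 2.0 kcal/mol, both in electronic energy in the gas phase. With the basis set kept, set against B3LYP-D3(BJ)/def2-SVP, ωB97X-D/def2-SVP//B3LYP-D3(BJ)/def2-SVP raises the barrier, counted from the separated molecules, by 2.3 kcal/mol, both in electronic energy in the gas phase. With both swapped, set against B3LYP-D3(BJ)/def2-SVP, M06-2X/def2-TZVP//B3LYP-D3(BJ)/def2-SVP raises the barrier, counted from the separated molecules, by 2.9 kcal/mol, both in electronic energy in the gas phase.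

Continuum solvent comes last. Going from the gas phase to a conductor-like polarizable continuum model of acetonitrile at B3LYP-D3(BJ)/def2-SVP, in electronic energy, raises the barrier, counted from the separated molecules, by 2.3 kcal/mol. The second model is next: going from the gas phase to the SMD (solvation model based on density) continuum model of acetonitrile at B3LYP-D3(BJ)/def2-SVP, in electronic energy, raises the barrier, counted from the separated molecules, by 2.2 kcal/mol. I turn to the other solvent. Going from the gas phase to a conductor-like polarizable continuum model of toluene at B3LYP-D3(BJ)/def2-SVP, in electronic energy, raises the barrier, counted from the separated molecules, by 1.3 kcal/mol. Its second model completes the set: going from the gas phase to the SMD (solvation model based on density) continuum model of toluene at B3LYP-D3(BJ)/def2-SVP, in electronic energy, raises the barrier, counted from the separated molecules, by 1.3 kcal/mol.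

Where does the step lead? The path ends with a reaction energy of -92.4 kcal/mol in electronic energy between the minima at the two ends of the path at ωB97M-V/def2-TZVP//B3LYP-D3(BJ)/def2-SVP in the gas phase. I also note a reaction energy of -87.9 kcal/mol in electronic energy between the minima at the two ends of the path at B3LYP-D3(BJ)/def2-SVP in the gas phase. The separated molecules give a reaction energy of -96.2 kcal/mol in electronic energy between the separate, relaxed molecules of the two sides at ωB97M-V/def2-TZVP//B3LYP-D3(BJ)/def2-SVP in the gas phase. The blind forecast of -75.0 kcal/mol for the reaction energy in electronic energy between the separate, relaxed molecules of the two sides at ωB97M-V/def2-TZVP//B3LYP-D3(BJ)/def2-SVP in the gas phase came out 21.2 kcal/mol too high.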